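Let us stand at the reactant end of the path, where every bond is still as drawn. On the whiteboard we have `[H]/N=[C:1]1\C[NH:2][CH2:3][N:5]1O`, a ring of five atoms. C1 carries the exocyclic imine nitrogen and is joined within the ring to N5, which bears the hydroxyl group. N5 is joined to the methylene carbon C3, C3 to the amine nitrogen N2, and N2 to an unlabelled methylene carbon that leads back to C1.

The products are `O[N:5]=[CH2:3]` and `[H]/N=[C:1]1\C[NH:2]1`. We read the changes off the drawings. N2-C1 forms, and with the unlabelled methylene carbon between them a ring of three atoms closes. N5-C1 breaks and C3-N2 breaks, and this sets C3 and N5 free as a fragment of their own. C3-N5 rises to a double bond. The reacting atoms C1, N2, C3 and N5 form a ring of four atoms at the transition state.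

What is open? How high is the climb? Where on the path does the transition state lie? And does the new bond from N2 to C1 change along with the loss of C3 from N2, or does one of the two go before the other?

We need two conventions on the board. For the energies, barriers are counted from the minimum at the reactant end of the path; unless something else is named they are given in electronic energy, in the gas phase, at B3LYP-D3(BJ)/def2-SVP. For the bonds, the bond orders are of Wiberg's kind, in the IAO basis and the charges are IAO charges.

Now we walk along. At our opening stop we look at N2, which still holds C3, and at its distance to C1 across the ring: at 26% of the stretch of the path in which the bonds change the electronic energy at B3LYP-D3(BJ)/def2-SVP in the gas phase is 59.7 kcal/mol above the minimum at the reactant end of the path, with N2-C1 at 1.77 Å (bond order 0.34), N5-C1 at 1.61 Å (0.85), C3-N2 at 1.46 Å (0.98).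

The next thing to watch is the pair of bonds that hold the fragment to the rest of the molecule, N5-C1 on one side and C3-N2 on the other, beside the bond that closes the ring of three atoms. We go to the top of the profile to see all three, where at 61% of that stretch the energy is 90.4 kcal/mol, with N2-C1 at 1.51 Å (bond order 0.82), N5-C1 at 2.00 Å (0.36), C3-N2 at 1.79 Å (0.56).

That stop is the saddle point itself: the transition state comes at 61% of the stretch of the path in which the bonds change.

This gives us the height we asked for. The path's own value is a barrier of 90.4 kcal/mol in electronic energy above the minimum at the reactant end of the path at B3LYP-D3(BJ)/def2-SVP in the gas phase. On the same geometries, the second method yields a barrier of 91.3 kcal/mol in electronic energy above the minimum at the reactant end of the path at ωB97M-V/def2-TZVP//B3LYP-D3(BJ)/def2-SVP in the gas phase.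

There remains the question of sequence at N2, the atom that takes on one carbon and gives up another. In the calculation, along the path N2-C1 changes before C3-N2.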